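Start with what the drawing alone allows: `C=C/[CH:7]=[N+:3](/C)[O-:8].c1cc(C[C:2]#[CH:1])co1>>C=C[C@@H:7]1[N:3](C)[O:8][CH:1]=[C:2]1Cc1ccoc1`. On the left, C7 carries a vinyl group and one hydrogen and is double-bonded to N3. N3 carries a methyl group and the formal positive charge, and O8, bonded to N3, carries the formal negative charge. In the alkyne `[CH:1]#[C:2]Cc1ccoc1`, C1 is the terminal carbon with its hydrogen, and C2 carries a methylene group that links it to the furan ring.

As drawn, from left to right, this step is a 1,3-dipolar cycloaddition of a nitrone to an alkyne.

Which atoms meet? Two bonds form, C7-C2 and O8-C1. The product holds a five-membered ring made of C7, N3, O8, C1 and C2. C7-N3 drops to a single bond, and C2-C1 is drawn triple on the left and double on the right.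

The saddle point and the minima on both sides were optimised at B3LYP-D3(BJ)/def2-SVP. Every other level here is a single point on those geometries. Two things have to be asked of them. How high is the barrier at each level? And how far does each figure lie from that of the geometry's own level?

Unless something else is named, barriers are counted from the separated molecules and given in electronic energy, in the gas phase, at B3LYP-D3(BJ)/def2-SVP. What, then, stands in the way of the step? The calculation finds a 9.1 kcal/mol barrier at B3LYP-D3(BJ)/def2-SVP in the gas phase, in electronic energy, above the separated molecules. What does a second level make of the same structures? The step then faces an 18.3 kcal/mol barrier at B3LYP/6-31G(d)//B3LYP-D3(BJ)/def2-SVP in the gas phase, in electronic energy, above the separated molecules. And a third level? Here the figure is a 12.1 kcal/mol barrier at PBE0-D3(BJ)/def2-TZVP//B3LYP-D3(BJ)/def2-SVP in the gas phase, in electronic energy, above the separated molecules.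

What about the other end of the path? The step comes with a reaction energy of -44.5 kcal/mol at B3LYP-D3(BJ)/def2-SVP in the gas phase, in electronic energy, between the separate, relaxed molecules of the two sides. Next stands a reaction energy of -37.8 kcal/mol at B3LYP/6-31G(d)//B3LYP-D3(BJ)/def2-SVP in the gas phase, in electronic energy, between the separate, relaxed molecules of the two sides. The third figure is a reaction energy of -45.7 kcal/mol at PBE0-D3(BJ)/def2-TZVP//B3LYP-D3(BJ)/def2-SVP in the gas phase, in electronic energy, between the separate, relaxed molecules of the two sides.

A sceptic now wants the differences in the barrier spelled out, each against the geometry's own level. From B3LYP-D3(BJ)/def2-SVP to B3LYP/6-31G(d)//B3LYP-D3(BJ)/def2-SVP the barrier, counted from the separated molecules, rises by 9.2 kcal/mol; both barriers are in electronic energy in the gas phase. For the remaining level, from B3LYP-D3(BJ)/def2-SVP to PBE0-D3(BJ)/def2-TZVP//B3LYP-D3(BJ)/def2-SVP the barrier, counted from the separated molecules, rises by 3.0 kcal/mol; both barriers are in electronic energy in the gas phase.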